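Let us begin with the frontier orbitals of the two molecules on our board, and say at the outset who they are: partner A is `N#C[C:8]#[N+:6][O-:9]`, which bears N6, C8 and O9, and partner B is `C[C:1](C)=[N:4]C(F)(F)F`, which bears C1 and N4. Our computed orbitals give partner A the HOMO of partner A at -8.4 eV at B3LYP-D3(BJ)/def2-SVP and the LUMO of partner A at -2.3 eV at B3LYP-D3(BJ)/def2-SVP. Partner B brings the HOMO of partner B at -7.7 eV at B3LYP-D3(BJ)/def2-SVP and the LUMO of partner B at -1.2 eV at B3LYP-D3(BJ)/def2-SVP. Which filled orbital should we pair with which empty one? The gap from the HOMO of partner A to the LUMO of partner B at B3LYP-D3(BJ)/def2-SVP, 7.2 eV, is larger than the gap from the HOMO of partner B to the LUMO of partner A at B3LYP-D3(BJ)/def2-SVP, 5.4 eV.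

Now let us write the whole step on the board: `N#C[C:8]#[N+:6][O-:9].C[C:1](C)=[N:4]C(F)(F)F>>C[C:1]1(C)[O:9][N:6]=[C:8](C#N)[N:4]1C(F)(F)F`. The step drawn here, read from left to right, is a 1,3-dipolar cycloaddition of a nitrile oxide to an imine.

Let us read the drawing slowly. Two bonds form, C8-N4 and O9-C1. C8 carries the cyano group, C1 carries two methyl groups, and N4 carries the trifluoromethyl group. N4-C1 drops to a single bond, and C8-N6 is drawn triple on the left and double on the right. C1, N4, C8, N6 and O9 make up a five-membered ring in the product. So we have questions to put. Do the two new bonds form in one stage? How far has each come at the saddle point? Where does that point lie between the two ends of the path?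

In the optimised saddle point, where the reacting atoms form a ring of five atoms, we find lengths of 2.02 Å for C8-N4 and 2.40 Å for O9-C1 at the transition state. The path ends with C8-N4 at 1.40 Å at the product end of the path and O9-C1 at 1.46 Å. To put progress into numbers, we fix our terms: the charges are IAO charges and the bond orders are of Wiberg's kind, in the IAO basis, at B3LYP-D3(BJ)/def2-SVP. The bond order of C8-N4 at the transition state, 0.34, is larger than that of O9-C1, 0.17. In terms of progress, C8-N4 has made 32% of its change in bond order at the transition state, and O9-C1 has made 18% of its change in bond order. Along the path O9-C1 lags behind C8-N4. Along the path the bonds change in one stage. The two forming bonds have made 25% of their change in bond order on average at the transition state, and the transition state is early. And the bonds already drawn on the left? The saddle point has a C8-N6 bond order of 1.97 at the transition state, an N4-C1 bond order of 1.58 and an N6-O9 bond order of 1.42.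

Which partner gives electrons on the way there? Partner B has given up 0.13 e of charge at the transition state, and partner A has taken up 0.13 e of charge at the transition state. On N4, the atom of partner B that meets C8, we compare a charge of -0.36 e on N4 at the reactant end of the path with a charge of -0.29 e on N4 at the transition state.

Now we turn to energies. The level is ωB97X-D/def2-TZVP//B3LYP-D3(BJ)/def2-SVP in the gas phase, the energies are given in free energy (low modes after Grimme, 1 M) and a barrier is counted from the complex of the two partners, unless something else is named. What does it cost to bend each partner into shape, and what comes back from their contact? Here, the 23.1 kcal/mol of electronic energy to distort partner A, the 2.4 kcal/mol of electronic energy to distort partner B and the electronic interaction energy of -16.4 kcal/mol between them add up to the barrier of 9.1 kcal/mol in electronic energy above the separated molecules at B3LYP-D3(BJ)/def2-SVP in the gas phase.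

How high is the climb from the complex? The calculation arrives at a 21.3 kcal/mol barrier above the complex of the two partners, in free energy (low modes after Grimme, 1 M) at ωB97X-D/def2-TZVP//B3LYP-D3(BJ)/def2-SVP in the gas phase. And where does the step end? We close the board with a reaction energy that comes to -27.0 kcal/mol between the minima at the two ends of the path, in free energy (low modes after Grimme, 1 M) at ωB97X-D/def2-TZVP//B3LYP-D3(BJ)/def2-SVP in the gas phase.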